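`CC[C@H:8]([CH2:9]C(F)(F)F)[N+:2](C)(C)[O-:1]>>CC/[CH:8]=[CH:9]/C(F)(F)F.C[N:2](C)[OH:1]`

`CC[C@@H:8]([CH2:9]C=O)[N+:2](C)(C)[O-:1]>>CC/[CH:8]=[CH:9]/C=O.C[N:2](C)[OH:1]`

Each of the two reactions drawn here, read from left to right, is a Cope elimination.

Apart from the opposite configurations drawn at C8, which have no bearing on the barriers, the single change between the two structures is the group on C9: the trifluoromethyl member carries a trifluoromethyl group there, the formyl member a formyl group. Each starting molecule is an amine oxide. N2 bears two methyl groups and O1, with the positive charge on N2 and the negative charge on O1. N2 is attached to C8, a carbon that also bears an ethyl group and one hydrogen. C8 is joined to C9, a methylene carbon holding H9, a second hydrogen and the varied group.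

The bond changes are the same in both reactions. O1 takes H9 from C9, so H9-O1 forms and H9-C9 breaks. C8-N2 breaks as well, and C9-C8 rises to a double bond. The varied group sits directly on C9, an atom that loses a bond in this step, and next to C8, which loses its bond to N2.

Two products come away from each reaction. One is dimethylhydroxylamine, which now holds N2, O1 and H9 and is common to both members. The other is an alkene with the ethyl group on C8 and the varied group on C9, drawn trans across the double bond: a fluorinated alkene from the trifluoromethyl member, an unsaturated aldehyde from the formyl member.

Electronic energy and the level B3LYP-D3(BJ)/def2-SVP apply to every barrier here; a gap is called only where it is larger than 1.0 kcal/mol; the geometries come from the gas phase for both media; both members' barriers are counted from the reactant at its lowest located minimum. For the trifluoromethyl member the barrier in the gas phase is 12.8 kcal/mol, for the formyl member it is 6.0 kcal/mol; the formyl member's is the lower by 6.8 kcal/mol. The trifluoromethyl member's barrier stands at 14.8 kcal/mol and the formyl member's at 8.2 kcal/mol in a conductor-like polarizable continuum model of toluene; between the two lies a gap of 6.6 kcal/mol, the formyl member being the lower. The barriers move by +2.0 kcal/mol for the trifluoromethyl member and by +2.2 kcal/mol for the formyl member between the gas phase and the conductor-like model of toluene; taken as the formyl member's barrier less the trifluoromethyl member's, the gap is -6.8 kcal/mol in the gas phase and -6.6 kcal/mol in the conductor-like model of toluene, a move of 0.2 kcal/mol. Across 65 counted pairs of 82 reactions in this class, a barrier's move has a median size of 2.3 kcal/mol, a gap's move one of 0.7 kcal/mol, and eight of ten gaps move by no more than 1.3 kcal/mol; of the 57 pairs whose gap is called in the gas phase, the order in the conductor-like model of toluene is the same in 47, the reverse in none and too close to call in 10; this pair is among those counted. As for a further pair of this class, what the gap is in the gas phase serves as the estimate in the conductor-like model of toluene, and eight of ten stay within 1.3 kcal/mol of that; a barrier by itself moves by 2.3 kcal/mol in the median, at least twice as far as a gap (0.7 kcal/mol); these numbers leave aside how near the continuum model comes to the truth. With 0.2 kcal/mol, the move of this pair's gap lies within the allowance of 1.3 kcal/mol; the order of the two holds, with the formyl member the lower in the gas phase as in the conductor-like model of toluene.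

How often such an estimate holds was counted on some computed cases of the class; for further cases it may hold less often.

The gas-phase barriers are better taken from ωB97M-V/def2-TZVP, which on the same geometries gives 20.7 kcal/mol for the trifluoromethyl member and 10.5 kcal/mol for the formyl member.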